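Student: If I see only the structures, how high a barrier and what kind of transition state come out for this fragmentation, and how far off was a forecast made without numbers?

Let us begin with the forecaster's first thought. The forecaster pictured the amide nitrogen swinging across onto the ketone carbon while the chain splits into two fragments. You can follow that on the labelled reactant `CC[C:8](=O)[CH2:7][C:6](=[O:2])[NH:5]C`. The bond N5-C8 forms. The bond C7-C8 breaks, and the bond N5-C6 breaks as well. What leaves is `[CH2:7]=[C:6]=[O:2]`, and what remains is the amide `CC[C:8](=O)[NH:5]C`. The four reacting atoms N5, C8, C7 and C6 make up a four-membered ring at the transition state.

From that ring the forecaster reasoned toward the barrier. It reasoned that the orbitals of such a small ring could not align well for a reorganisation in a single motion. The new bond would have to form at an acute angle while two single bonds are being cleaved. On the other side, the forecaster thought that the nitrogen could attack a ketone carbon reasonably well, and it thought that the methylene group between the two carbonyl groups would give some help to the emerging ketene. Weighing these, the forecaster expected a demanding climb, of the sort it associated with thermal four-centre fragmentations.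

Then the lengths. The forecaster expected both breaking bonds to be stretched but still incomplete at the transition state. It expected the carbon-carbon bond to be the more stretched of the two, because the forecaster reasoned that this bond has to turn a tetrahedral carbon into a ketene carbon. The amide bond was thought to have partial double character, and it should therefore resist stretching for longer. As to position, the forecaster judged that bond breaking would be advanced while the ketene geometry would still be unreached, so it expected a transition state in the middle of the path.

Now the calculation. Start with geometry. For the reactant the calculation gives C7-C8 at 1.52 Å at the reactant end of the path and N5-C6 at 1.36 Å. At the saddle point it gives lengths of 1.71 Å for N5-C8 and 2.11 Å for C7-C8 and 1.54 Å for N5-C6 at the transition state. To judge how much bonding is left we need a convention: bond orders are Wiberg bond orders in the IAO basis and charges are IAO charges, at B3LYP-D3(BJ)/def2-SVP. With that in hand, the bond order of C7-C8 at the transition state, 0.41, is smaller than that of N5-C6, 0.80. For the ring as a whole, on average the three forming and breaking bonds stand at 48% of their change in bond order at the transition state, and the path runs in one stage.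

Only now does the question of height arise, and it needs a convention too: energies are given in electronic energy at ωB97M-V/def2-TZVP//B3LYP-D3(BJ)/def2-SVP in the gas phase, unless something else is named, and a barrier is counted from the minimum at the reactant end of the path. The calculation gives a 59.5 kcal/mol barrier in electronic energy above the minimum at the reactant end of the path at ωB97M-V/def2-TZVP//B3LYP-D3(BJ)/def2-SVP in the gas phase. For the two ends of the path it gives a reaction energy of 25.4 kcal/mol in electronic energy between the minima at the two ends of the path at ωB97M-V/def2-TZVP//B3LYP-D3(BJ)/def2-SVP in the gas phase.

That leaves the verdicts, item by item. On the height of the climb: the blind forecast of 55.0 kcal/mol for the barrier in electronic energy above the minimum at the reactant end of the path at ωB97M-V/def2-TZVP//B3LYP-D3(BJ)/def2-SVP in the gas phase came out 4.5 kcal/mol too low. On the carbon-carbon bond: the blind forecast of 2.05 Å for C7-C8 at the transition state came out 0.06 Å too short, which counts as a hit. On the amide bond: the forecast of 1.85 Å for N5-C6 came out 0.31 Å too long. On the place of the saddle point along the path: the blind forecast that the transition state would be central holds: this is a central transition state.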